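How far along its path does the saddle point lie in the step `c1ccc([C:8]2=[N:4][C@H:5](c3ccoc3)[CH2:9]2)cc1>>c1ccc([C:8](/[N:4]=[CH:5]/c2ccoc2)=[CH2:9])cc1`, and where does that stand among steps of its kind?

Start with the bonds, and take them by their labels. C9-C5 breaks. C9-C8 rises to a double bond. N4-C5 rises to a double bond. C8-N4 drops to a single bond. That is the whole list of changes: no bond forms between atoms that were unbonded in the reactant, and no hydrogen moves.

Now read the two structures that these changes connect. The reactant, `c1ccc([C:8]2=[N:4][C@H:5](c3ccoc3)[CH2:9]2)cc1`, holds a four-membered ring with one carbon-nitrogen double bond in it. Going round that ring from the double bond, the atoms are C8, N4, C5 and C9, and C9 closes back onto C8. The product, `[CH2:9]=[C:8](/[N:4]=[CH:5]/c1ccoc1)c1ccccc1`, has an open chain in place of that ring. The chain runs C9, C8, N4, C5, with a double bond at each end and a single bond in the middle. The phenyl ring and the furan ring stand unchanged on both sides of the arrow.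

The step drawn here, read from left to right, is a four-electron ring opening of a 1-azetine.

As drawn, the electron bookkeeping runs like this. The pair of C9-C5 ends up between C9 and C8, and the second pair of the double bond C8-N4 ends up between N4 and C5.

Next, see what the reacting atoms carry. C8 bears the phenyl group, in the reactant and in the product alike. C5 bears one hydrogen and the furyl group, which is joined through a ring carbon that has no bond to the furan oxygen. In the reactant C5 is a stereocentre, drawn with a defined configuration; in the product it is a carbon of a double bond, and the stereocentre is gone. C9 bears two hydrogens: it is a ring methylene in the reactant and a methylene end in the product. N4 carries no group at all, and its neighbours are C8 and C5 in both structures. The breaking bond therefore joins a methylene carbon to the carbon with the furyl group, and the phenyl group stands on C8, the atom next to C9 and N4.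

How far a bond has come means the share that it has made of its change in Wiberg bond order between the path's two ends; energies are electronic, at B3LYP-D3(BJ)/def2-SVP, in the gas phase, counted from the minimum at the reactant end of the path. 27.1 kcal/mol is the barrier, -7.5 kcal/mol the reaction energy. At the saddle point C9-C5 measures 2.10 Å (bond order 0.55). The 284 steps of its class, computed alike, have a median of 46% for how far the breaking bond has come at the saddle point, and eight of ten lie between 44% and 50%; here it is 45%: this step lies at the lower edge of that span, within a point of its end. Cut in two at their median reaction energy, -6.2 kcal/mol, these steps part so: the more downhill half has its saddle points at a median of 45%, the other half at 47%: in this class the bonds have come less far at the saddle points of the more downhill steps; this step is of the more downhill half. Over 87 classes computed alike the classes' saddle points lie at a median of 27% in the most downhill third of the classes, by their median reaction energies (-107.9 kcal/mol to -31.5 kcal/mol), of 39% in the middle third and of 51% in the third at the uphill end (-9.5 kcal/mol to +39.7 kcal/mol); this step's class, at -6.2 kcal/mol, stands in the last third; for related steps textbooks know this direction, the more downhill the earlier the saddle point, as the Hammond postulate. Within 4 points of the median of this step's class: there lie eight of ten or more of its steps, and so much a next step of the class has to allow for; less far the more downhill that next step is.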